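Which bonds have to be made and broken in `[H]/N=[C:1](/C)[O:3]C.C[CH2:4]C>>[H]/N=[C:1](/C)[CH:4](C)C.C[OH:3]`, and what should I allow for when I estimate the barrier of a step like it?

In this step a carbon-carbon bond forms, a hydrogen-oxygen bond forms, a carbon-hydrogen bond breaks and a carbon-oxygen bond breaks; the steps of its class, steps that start from two molecules, taken from a public data set and computed anew, all share this pattern of bonds between the same elements. In the steps of one class the same bonds change and the same ones share an atom; the members have at most 10 non-hydrogen atoms.

Start with the labels. The bonds to make are C4-C1 and H4-O3, and the bonds to break are C4-H4 and C1-O3. The molecule `[H]/N=[C:1](/C)[O:3]C` has C1 at its centre. C1 carries three groups as drawn: a methyl group, a nitrogen joined by a double bond, and O3 joined by a single bond. That nitrogen bears one hydrogen, and O3 bears a methyl group besides C1. The partner is propane, `C[CH2:4]C`. C4 is its middle carbon, and it carries two methyl groups, the hydrogen H4 and one further hydrogen. Both molecules are neutral and open-chain as drawn. At the saddle point C1, O3, H4 and C4 form a ring of four atoms. The new C4-C1 bond joins the two carbon skeletons in `[H]/N=[C:1](/C)[CH:4](C)C`: C1 now bears C4 where it bore O3, and C4 bears C1 where it bore H4. The new H4-O3 bond makes methanol, `C[OH:3]`, in which O3 bears the former H4 and its methyl group.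

Barriers from the separated molecules, in electronic energy, in the gas phase, on geometries optimised at B3LYP-D3(BJ)/def2-SVP. -7.3 kcal/mol: by so much this step's barrier moves from B3LYP/def2-SVP, 86.8 kcal/mol, to B3LYP-D3(BJ)/def2-SVP, 79.5 kcal/mol. Over 72 steps of the class, computed alike, that change has a median of -5.5 kcal/mol; its middle eight tenths run from -7.0 kcal/mol to -4.1 kcal/mol: this step lies under the lower end of that span. The barrier at B3LYP-D3(BJ)/def2-SVP of a next step computed alike is estimated by its barrier at B3LYP/def2-SVP with the class's median added, give or take 1.5 kcal/mol: it held in eight of ten or more of these steps. If nothing is added, this step's barrier at B3LYP/def2-SVP is 7.3 kcal/mol off the one at B3LYP-D3(BJ)/def2-SVP; the sum with the median, 81.3 kcal/mol, is 1.8 kcal/mol off, outside the allowance. This step is itself among the 72 steps counted.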